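`C1CCC([C@@H:4]([CH:5]=[CH2:8])[S:2][C:9]#[N:1])C1>>C1CCC(/[CH:4]=[CH:5]/[CH2:8][N:1]=[C:9]=[S:2])C1`

`FC(F)(F)c1ccc([C@H:4]([CH:5]=[CH2:8])[S:2][C:9]#[N:1])cc1>>FC(F)(F)c1ccc(/[CH:4]=[CH:5]/[CH2:8][N:1]=[C:9]=[S:2])cc1`

The two reactions shown share their class: either one, taken from left to right as drawn, is a [3,3]-sigmatropic rearrangement of an allylic cyanate or thiocyanate to an isocyanate or isothiocyanate.

The cyclopentyl member and the 4-(trifluoromethyl)phenyl member share one chain of six atoms on the left-hand side. C8 is a terminal methylene carbon, double-bonded to C5. C5 is joined to C4, which holds one hydrogen and the sulfur S2. S2 is joined to C9, and C9 carries the nitrogen N1 by a triple bond. That is a thiocyanate on an allylic carbon, and C4 is a stereocentre.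

On the right-hand side of each reaction stands an isothiocyanate. C8 is a methylene carbon that bears N1, and a run of two double bonds leads from N1 through C9 to S2. C4 and C5 are joined by a trans double bond, and C4 is a stereocentre no longer.

For both members, the new bond N1-C8 forms and S2-C4 breaks. C5-C8 drops to a single bond, while C4-C5 and C9-S2 each rise to a double bond. N1-C9 is triple on the left and double on the right.

The one group that is changed sits directly on C4, an atom whose bonds change, on both sides of the reaction. In the cyclopentyl member it is a saturated five-membered ring, attached through one ring carbon. In the 4-(trifluoromethyl)phenyl member it is a benzene ring, with the trifluoromethyl group at the ring position opposite the carbon attached to C4.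

The reaction energies compared are electronic ones, for the gas phase; at neither level is a structure relaxed again: reactants and products stand as optimised at B3LYP-D3(BJ)/def2-SVP; which member has the lower, that is the more negative, reaction energy is said only for differences above 1.0 kcal/mol; for both members the reaction energy is taken between the reactant and the product, each at its lowest located minimum, right-hand side less left-hand side.

Taken at B3LYP-D3(BJ)/def2-SVP, the reaction energy is -12.3 kcal/mol in the cyclopentyl member's case and -17.6 kcal/mol in the 4-(trifluoromethyl)phenyl member's: the 4-(trifluoromethyl)phenyl member is lower in reaction energy by 5.3 kcal/mol.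

At B3LYP-D3(BJ)/def2-TZVP the reaction energy of the cyclopentyl member is -8.1 kcal/mol and that of the 4-(trifluoromethyl)phenyl member -12.2 kcal/mol; the 4-(trifluoromethyl)phenyl member's reaction energy is the lower of the two, by 4.1 kcal/mol.

On paper, the 4-(trifluoromethyl)phenyl member's reaction forwards and the cyclopentyl member's backwards add up to an exchange, whose energy is the 4-(trifluoromethyl)phenyl member's reaction energy less the cyclopentyl member's.

The shifts from B3LYP-D3(BJ)/def2-SVP to B3LYP-D3(BJ)/def2-TZVP are +4.2 kcal/mol (the cyclopentyl member) and +5.4 kcal/mol (the 4-(trifluoromethyl)phenyl member); the difference between the two changes by 1.2 kcal/mol, from -5.3 kcal/mol to -4.1 kcal/mol.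

Within the class (206 counted pairs from 148 reactions), signs aside, the median is 2.3 kcal/mol for a reaction energy's shift and 0.4 kcal/mol for a difference's change, and 0.8 kcal/mol bounds the change in eight pairs out of ten; a lower member is named at B3LYP-D3(BJ)/def2-SVP in 152 pairs; at B3LYP-D3(BJ)/def2-TZVP that member stays lower in 145, gives way in none, and the call is too close in 7; this pair was itself counted.

Given a further pair from this class, the difference at B3LYP-D3(BJ)/def2-SVP is kept as the estimate at B3LYP-D3(BJ)/def2-TZVP, with 0.8 kcal/mol either way covering eight cases out of ten; the ranking is kept in 145 of 152 ranked pairs; for a single reaction energy the median shift is 2.3 kcal/mol, two times the difference's 0.4 kcal/mol or more; agreement between the two settings is counted; the accuracy of either level is a separate matter.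

For this pair the rule is off by 1.2 kcal/mol, a miss outside the 0.8 kcal/mol that covers eight pairs in ten; and the 4-(trifluoromethyl)phenyl member keeps the lower reaction energy from B3LYP-D3(BJ)/def2-SVP to B3LYP-D3(BJ)/def2-TZVP.

How often such an estimate holds was counted on some computed cases of the class; for further cases it may hold less often.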